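Let us start with what the drawing shows: `CC(N)(C[CH:1](C)C)[CH:2]=[O:3]>>CC1(N)C[C:1](C)(C)[CH:2]1[OH:3]`. Look at the reactant, `C[CH:1](C)CC(C)(N)[CH:2]=[O:3]`. C1 carries two methyl groups, the hydrogen H1 and a methylene group. That methylene leads to a carbon bearing a methyl group and an amino group, and this carbon holds the aldehyde, whose carbon is C2 and whose oxygen is O3. Now the product, `C[C:1]1(C)CC(C)(N)[CH:2]1[OH:3]`. What must happen on the way? C1-C2 forms, and that gives the product a carbon ring of four members. C1-H1 breaks. O3-H1 forms. C2-O3 drops to a single bond, so the aldehyde ends as an alcohol. At the transition state the reacting atoms C1, H1, O3 and C2 form a ring of four atoms.

What would you say with only these drawings in hand? A forecaster who saw no number reasoned as follows. The forecaster argued that a hydrogen on an unactivated carbon has no good way across such a small ring, and that its bond to carbon would have to stretch a long way. The forecaster thought that the small ring being closed would cost energy as well, so it expected a very tall barrier. The forecaster pictured the carbon-carbon bond as the change that would come earlier. It reasoned that the oxygen would turn negative as the two carbons met, and that the hydrogen would then be pulled over from a carbon turning positive. The forecaster assumed a product lying above the reactant, so the saddle point should come late. The forecaster concluded that closure followed by hydrogen shift around one saddle point would make a path in two stages.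

Now walk the path yourself. Two conventions come with us. For the energies, energies are given in electronic energy at B3LYP-D3(BJ)/def2-SVP in the gas phase, unless something else is named, and a barrier is counted from the minimum at the reactant end of the path. For the bonding, the charges are IAO charges and the bond orders are of Wiberg's kind, in the IAO basis.

Where do the atoms stand near the start of the stretch? Keep your eye on H1 and on its distances to C1 and to O3: 1% into the stretch of the path in which the bonds change, the electronic energy at B3LYP-D3(BJ)/def2-SVP in the gas phase stands at 26.3 kcal/mol above the minimum at the reactant end of the path; C1-C2 is 2.40 Å long (bond order 0.04), O3-H1 is 2.02 Å long (0.00), C1-H1 is 1.08 Å long (0.83).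

Where along this stretch does the top come? In the calculation, the transition state comes at 79% of the stretch of the path in which the bonds change. How high is it? The climb amounts to a barrier of 82.7 kcal/mol in electronic energy above the minimum at the reactant end of the path at B3LYP-D3(BJ)/def2-SVP in the gas phase. A second level on the same geometry gives a barrier of 82.1 kcal/mol in electronic energy above the minimum at the reactant end of the path at ωB97M-V/def2-TZVP//B3LYP-D3(BJ)/def2-SVP in the gas phase. On the height, then: the blind forecast of 58.0 kcal/mol for the barrier in electronic energy above the minimum at the reactant end of the path at B3LYP-D3(BJ)/def2-SVP in the gas phase lies 24.7 kcal/mol under the calculated value.

How do the bonds compare at the top? There, at the transition state, C1-C2 is less advanced than C1-H1, and at the transition state, O3-H1 is less advanced than C1-H1. The blind forecast that the transition state would be late does not hold: judged by how far the bond changes have come, the transition state is central.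

Next, look along the stretch for where each bond passes its midpoint. For the bond that breaks, C1-H1 is half changed at 66% of the stretch of the path in which the bonds change. For the two that form, C1-C2 is half changed at 78% of that stretch, and O3-H1 is half changed at 84% of that stretch. As to the sequence, the blind forecast that C1-C2 would change before C1-H1 along the path has the numbers leaning against it: they put C1-H1 ahead, though not by enough on every measure for a firm call. And concerning the shape of the path, the forecast that the path would run in two stages does not hold: along the path the bonds change in one stage.

Finally go to the far end of the stretch and ask where H1 sits now and what has become of the ring bond: 99% into the stretch of the path in which the bonds change, the electronic energy at B3LYP-D3(BJ)/def2-SVP in the gas phase stands at 50.4 kcal/mol above the minimum at the reactant end of the path; C1-C2 is 1.86 Å long (bond order 0.84), O3-H1 is 1.00 Å long (0.76), C1-H1 is 1.99 Å long (0.01).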